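`CC(=O)[C:8]1=[N:2][C@@H:1](C)[CH2:4]1`

Read off the drawing: an acetyl group sits on C8, next to the ring nitrogen N2. C1 carries a methyl group and one hydrogen, and it is the stereocentre of the reactant. C4 is a methylene with two hydrogens and no substituent, and N2 bears nothing beyond its two ring bonds.

The step as drawn: `CC(=O)[C:8]1=[N:2][C@@H:1](C)[CH2:4]1>>CC(=O)[C:8](/[N:2]=[CH:1]/C)=[CH2:4]`. As drawn, from left to right, this step is a four-electron ring opening of a 1-azetine.

The reactant is a four-membered ring with one nitrogen in it, and its one carbon-nitrogen double bond lies inside the ring. Going round from the carbon that holds the acetyl group: C8 is double-bonded to N2, N2 is single-bonded to C1, C1 is single-bonded to C4, and C4 is single-bonded to C8. Every one of those four ring bonds changes. C4-C1 breaks, and it is the one connection lost in the step. No new connection between atoms appears, and the same four atoms stay linked as an open chain running C4, C8, N2, C1. C4-C8 rises to a double bond. N2-C1 rises to a double bond. C8-N2 drops to a single bond.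

In the open chain, C4 is a terminal methylene and C1 has stopped being a stereocentre, holding its methyl group and hydrogen at the end of the chain. The new N2-C1 double bond is drawn trans, with C8 on one side and the methyl group on the other. The acetyl group stays on C8, and its carbon-oxygen double bond takes no part in the drawn bond changes.

On geometries from B3LYP-D3(BJ)/def2-SVP throughout: electronic energies in the gas phase, with barriers from the reactant at its lowest located minimum. From B3LYP/def2-SVP to B3LYP-D3(BJ)/def2-SVP this step's barrier goes from 31.3 kcal/mol to 31.1 kcal/mol: by -0.2 kcal/mol. The 328 steps of its class computed alike show -0.3 kcal/mol in the median for that change, eight of ten between -1.3 kcal/mol and +0.3 kcal/mol: this step lies inside that span. A small median move, -0.3 kcal/mol: on a next step of this class computed alike allow for 1.0 kcal/mol around the barrier at B3LYP/def2-SVP with the median added: so near the sum came to the barrier at B3LYP-D3(BJ)/def2-SVP in eight of ten or more of these steps. For this step too the sum came within the allowance: 31.0 kcal/mol, 0.1 kcal/mol from its barrier at B3LYP-D3(BJ)/def2-SVP.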